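Take the structures as drawn: `[H]/N=[C:6](/C[CH:1](C)C)[NH2:7]>>[H]/N=[C:6]1/C[C:1]1(C)C.[NH3:7]`. The forecaster thought of a four-centre elimination at first sight. C1 is a tertiary carbon bearing two methyl groups, H1 and a methylene link to C6. C6 bears the imine nitrogen and the amino nitrogen N7. Two bonds form and two break: C1-C6 forms, N7-H1 forms, C1-H1 breaks and C6-N7 breaks. The products are ammonia and a three-membered ring of C1, the methylene carbon and C6, with the imine still on C6 and both methyl groups still on C1.

The forecaster pictured H1 passing to N7 as ammonia left and C1 closed onto C6. A ring of four reacting atoms should be a poor arrangement, with the hydrogen forced along a sharply bent path. The forecaster argued that the tertiary C1-H1 bond would have no neighbouring group to activate it. It thought the two methyl groups on C1 would help only a little. It reasoned that the amino group would be a poor leaving group when departing as neutral ammonia. The imine nitrogen on C6 should offer little assistance. The forecaster judged that the new three-membered ring and its exocyclic double bond would make the step strongly uphill. The forecaster concluded that these features would add up to a hard step. It inferred that an uphill step of this kind would push the transition state toward the product side. It expected C1-C6 to be fairly advanced at that point. It also expected C1-H1 to be stretched well beyond its normal length. The forecaster concluded that the transition state would be late.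

Now the climb itself. Energies are given in electronic energy at ωB97M-V/def2-TZVP//B3LYP-D3(BJ)/def2-SVP in the gas phase, unless something else is named, and a barrier is counted from the minimum at the reactant end of the path. The calculation locates a saddle point with a single imaginary frequency of 360i cm-1. Of the stretching of the four forming and breaking bonds in the imaginary mode, C1-H1 makes up 91%. With the saddle point and the minima on both sides kept as optimised at B3LYP-D3(BJ)/def2-SVP, the barrier in electronic energy above the minimum at the reactant end of the path in the gas phase comes to 96.5 kcal/mol at B3LYP-D3(BJ)/def2-SVP, 98.6 kcal/mol at M06-2X/def2-TZVP and 98.9 kcal/mol at ωB97M-V/def2-TZVP. The blind forecast of 86.0 kcal/mol for the barrier in electronic energy above the minimum at the reactant end of the path at ωB97M-V/def2-TZVP//B3LYP-D3(BJ)/def2-SVP in the gas phase lies 12.9 kcal/mol under the calculated value. Across the whole step the calculation records a reaction energy of 41.0 kcal/mol in electronic energy between the minima at the two ends of the path at ωB97M-V/def2-TZVP//B3LYP-D3(BJ)/def2-SVP in the gas phase.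

The geometry at the top of the climb comes next. The ring closure shows C1-C6 measuring 2.10 Å at the transition state. The forecast of 2.12 Å for C1-C6 is 0.02 Å longer than the calculated value and counts as a hit. The travelling hydrogen starts with C1-H1 measuring 1.11 Å at the reactant end of the path and reaches C1-H1 measuring 2.16 Å at the transition state. The forecast of 1.40 Å for C1-H1 is 0.76 Å shorter than the calculated value. Around N7 the optimised structure has N7-H1 measuring 1.04 Å and C6-N7 measuring 1.54 Å.

Charges and bond orders come next. Bond orders are Wiberg bond orders in the IAO basis and charges are IAO charges, at B3LYP-D3(BJ)/def2-SVP. The travelling hydrogen appears as H1 with a charge of 0.11 e at the reactant end of the path, and then as H1 with a charge of 0.31 e at the transition state. The carbon it leaves appears as C1 with a charge of -0.07 e at the reactant end of the path, and then as C1 with a charge of -0.26 e at the transition state. Turning to the bonds, C1-H1 has covered 95% of the way to its product bond order, and N7-H1 has covered 85% of the way to its product bond order. On the heavy-atom side, C1-C6 has covered 34% of the way to its product bond order, and C6-N7 has covered 30% of the way to its product bond order. On average the four forming and breaking bonds stand at 61% of their change in bond order. On the position along the path, the blind forecast that the transition state would be late holds: this is a late transition state.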